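The question: for the step `COCC[S:7]C.C1CC1[C:9](=[O:2])[O:4][OH:6]>>COCC[S@:7](C)=[O:6].C1CC1[C:9]([OH:2])=[O:4]`, what barrier and what reaction energy does each level of theory give on one set of optimised structures?

Two bonds form, S7-O6 and H6-O2, and two break, O6-H6 and O6-O4. As drawn, from left to right, this step is an oxidation of a sulfide or thiophene at sulfur by a peracid. In `COCC[S:7]C`, S7 carries a methyl group and a chain with an ether oxygen. In `[O:2]=[C:9]([O:4][OH:6])C1CC1`, C9 carries a three-membered ring, and the outer peroxy oxygen O6 carries H6. Atom O6 ends up on S7, and H6 ends up on O2. On the acid side, C9-O2 drops to a single bond and O4-C9 rises to a double bond. Both O2 and O4 remain on C9 from start to end, and the products are `COCC[S@](C)=O` and `O=C(O)C1CC1`.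

The saddle point and the minima on both sides were optimised at B3LYP-D3(BJ)/def2-SVP in gas phase, and every other level here is a single point on those geometries. How high is this saddle point, and how far does its number differ from level to level?

Unless something else is named, an energy here is an electronic energy at B3LYP-D3(BJ)/def2-SVP in the gas phase, and a barrier is counted from the separated molecules. The geometry's own level gives a 1.1 kcal/mol barrier in electronic energy above the separated molecules at B3LYP-D3(BJ)/def2-SVP in the gas phase. A second starting point is the complex of the two partners, and from there the step has a 13.4 kcal/mol barrier in electronic energy above the complex of the two partners at B3LYP-D3(BJ)/def2-SVP in the gas phase. Counted from the complex of the two partners the barrier in electronic energy at B3LYP-D3(BJ)/def2-SVP in the gas phase is 12.3 kcal/mol higher than counted from the separated molecules. The depth of the complex is no sharp number here: in a double-zeta basis close partners borrow each other's basis functions, and that lowers both the complex and the transition state by a few kcal/mol against the separated molecules. Between the two ends of the step stands a reaction energy of -32.1 kcal/mol in electronic energy between the separate, relaxed molecules of the two sides at B3LYP-D3(BJ)/def2-SVP in the gas phase.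

Next, the functional stays and the basis set is exchanged. What becomes of the barrier on the same structures? The calculation finds a 1.9 kcal/mol barrier in electronic energy above the separated molecules at B3LYP-D3(BJ)/6-31G(d)//B3LYP-D3(BJ)/def2-SVP in the gas phase. The second starting point brings an 11.9 kcal/mol barrier in electronic energy above the complex of the two partners at B3LYP-D3(BJ)/6-31G(d)//B3LYP-D3(BJ)/def2-SVP in the gas phase. For the two ends of the step there is a reaction energy of -31.7 kcal/mol in electronic energy between the separate, relaxed molecules of the two sides at B3LYP-D3(BJ)/6-31G(d)//B3LYP-D3(BJ)/def2-SVP in the gas phase. Going from B3LYP-D3(BJ)/def2-SVP to B3LYP-D3(BJ)/6-31G(d)//B3LYP-D3(BJ)/def2-SVP, in electronic energy in the gas phase, moves the barrier, counted from the separated molecules, by 0.8 kcal/mol, which counts as about the same.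

The third level keeps that basis set and takes another functional. What does it say of the same saddle point and the same two ends? For the saddle point there stands a 15.0 kcal/mol barrier in electronic energy above the separated molecules at M06-2X/6-31G(d)//B3LYP-D3(BJ)/def2-SVP in the gas phase. The two ends of the step are separated by a reaction energy of -31.3 kcal/mol in electronic energy between the separate, relaxed molecules of the two sides at M06-2X/6-31G(d)//B3LYP-D3(BJ)/def2-SVP in the gas phase. Going from B3LYP-D3(BJ)/def2-SVP to M06-2X/6-31G(d)//B3LYP-D3(BJ)/def2-SVP, in electronic energy in the gas phase, raises the barrier, counted from the separated molecules, by 14.0 kcal/mol. Outside that comparison, ωB97M-V/def2-TZVP, which benchmarks usually find more accurate, gives this step a reaction energy of -44.7 kcal/mol on the same geometries. ωB97M-V/def2-TZVP also gives this step a barrier of 13.8 kcal/mol above the separated molecules, though there it is not clearly the better level.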